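Take the reaction as drawn, `CC(C)(C)[S@@H+:1][Si-:3](C)C>>CC(C)(C)[S:1][SiH:3](C)C`, and look at what sits on the two reacting atoms. As drawn, from left to right, this step is a shift of a hydrogen from sulfur to silicon in the Lewis adduct of a silylene with a single thiol molecule, the second half of the insertion into the S-H bond, computed in the gas phase. What does S1 carry in the reactant? You count three bonds there: one to a tert-butyl group, one to H1 and one to Si3, and the drawing gives S1 a positive formal charge. And what about Si3? It bears two methyl groups beside its bond to S1, and the drawing gives it a negative formal charge. Which bonds must change? S1-H1 breaks and Si3-H1 forms. What do you see in the product? S1 now bears two bonds, Si3 bears four, among them the new one to the former H1, and both atoms are formally uncharged. Both barriers are electronic energies in the gas phase, counted from the reactant at its lowest located minimum, on geometries from B3LYP-D3(BJ)/def2-SVP. 12.0 kcal/mol at B3LYP/def2-SVP, 13.1 kcal/mol at B3LYP-D3(BJ)/def2-SVP: this step's barrier moves by +1.1 kcal/mol between the two. The moves of 141 steps computed alike in its class have the median +0.7 kcal/mol; eight of ten moves range from -0.7 kcal/mol to +2.0 kcal/mol: this step lies inside that span. The allowance is larger than the size of the class's median move, +0.7 kcal/mol, and carries more weight; the B3LYP-D3(BJ)/def2-SVP barrier of a next step computed alike is estimated from its B3LYP/def2-SVP barrier by adding the class's median, and 1.4 kcal/mol is the allowance: for eight of ten or more of the counted steps the allowance was enough. With nothing added this step's barriers at B3LYP/def2-SVP and at B3LYP-D3(BJ)/def2-SVP lie 1.1 kcal/mol apart; the median puts the sum at 12.7 kcal/mol, a distance of 0.4 kcal/mol: within the allowance. This step is itself among the 141 steps counted.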